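Take the drawing and look at what sits on each reacting atom: `C[N+:1](C)(C)[N-:3][C:9](=[O:7])[c:4]1ccc(Cl)cc1>>C[N:1](C)C.Clc1cc[c:4]([N:3]=[C:9]=[O:7])cc1`. N1 carries three methyl groups and a formal positive charge. N3, bonded to it, carries the formal negative charge. N3 is also bonded to the carbonyl carbon C9, which holds O7 and, through C4, the aryl ring, with a chlorine para to C4. Which bonds have to change? C4-N3 forms, while C4-C9 and N3-N1 break, and C9-N3 rises to a double bond. As drawn, from left to right, this step is a Curtius-type rearrangement of an N-acyl aminimide, the carbon group passing from the acyl carbon to nitrogen as the tertiary amine leaves. One term to fix for what comes: by bond order is meant the Wiberg bond order in the IAO basis, by charge the IAO charge, at B3LYP-D3(BJ)/def2-SVP.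

What would you expect from these structures? The forecaster reasoned that stretching N3-N1 would discharge both formal charges at once. It argued that the amine should be a good leaving group, which should make that bond eager to go. C4 should bridge C9 and N3, with C4-C9 stretched only moderately. The chlorine should make the ring a poorer migrating group, and that should raise the barrier a little. The forecaster concluded that N3-N1 should be further along than C4-C9 at the transition state. The forecaster judged the height of the barrier from these points and guessed a length for each breaking bond.

Your reference is the optimised reactant, with C4-C9 at 1.51 Å at the reactant end of the path and N3-N1 at 1.46 Å. Now the transition state. How long are the bonds there? The optimised structure has 1.88 Å for C4-N3 and 1.65 Å for C4-C9 and 2.18 Å for N3-N1 at the transition state. The forecast of 1.85 Å for C4-C9 came out 0.20 Å too long. Turning to the bond between the two nitrogens, the forecast of 2.05 Å for N3-N1 came out 0.13 Å too short, which counts as a hit. On the product side, the calculation finds C4-N3 at 1.39 Å at the product end of the path.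

How far has each bond come? N3-N1 has covered 73% of the way to its product bond order at the transition state. For the carbon-carbon bond, C4-C9 has covered 38% of the way to its product bond order. The bond to the incoming ring carbon stands as follows: C4-N3 has covered 36% of the way to its product bond order. Which of the two breaking bonds has gone further? The blind forecast that N3-N1 would be further along than C4-C9 at the transition state holds: at the transition state, N3-N1 is further along than C4-C9. In absolute terms, the bond order of N3-N1 at the transition state, 0.26, is smaller than that of C4-C9, 0.61. Along the reaction coordinate, along the path N3-N1 changes before C4-C9, and along the path C4-N3 lags behind N3-N1. And the atoms of the emerging isocyanate? That structure has C9-N3 with a bond order of 1.63 at the transition state and C9-O7 with a bond order of 1.66.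

Where does this point lie between the two ends? The transition state is central, and the three forming and breaking bonds have made 49% of their change in bond order on average at the transition state. Is there an intermediate on the way? The path runs in one stage.

How high is the climb? You need the convention for that: the level is ωB97M-V/def2-TZVP//B3LYP-D3(BJ)/def2-SVP in the gas phase and the energies are given in free energy (harmonic, 1 M), unless something else is named; a barrier is counted from the reactant at its lowest located minimum. The calculation gives a barrier in free energy (harmonic, 1 M) above the reactant at its lowest located minimum at ωB97M-V/def2-TZVP//B3LYP-D3(BJ)/def2-SVP in the gas phase that comes to 33.7 kcal/mol. The blind forecast of 29.0 kcal/mol for the barrier in free energy (harmonic, 1 M) above the reactant at its lowest located minimum at ωB97M-V/def2-TZVP//B3LYP-D3(BJ)/def2-SVP in the gas phase came out 4.7 kcal/mol too low. And where does the step end? You arrive at a reaction energy in free energy (harmonic, 1 M) between the separate, relaxed molecules of the two sides at ωB97M-V/def2-TZVP//B3LYP-D3(BJ)/def2-SVP in the gas phase that comes to -28.8 kcal/mol.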